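`Br[c:1]1[cH:7][cH:4]o[cH:5]1.CC(=O)[C:2](C)=[CH2:8]`

Student: If a paper quotes a barrier for this cycloaddition, how much does that number depend on the level it was obtained at?

Tutor: Start with the ring of atoms in which the bonds change. At the saddle point the reacting atoms C1, C7, C4, C2, C8 and C5 form a ring of six. Four of them belong to the bromofuran `Br[c:1]1[cH:7][cH:4]o[cH:5]1`: C4 and C5 are the two carbons next to the ring oxygen, C1 carries the bromine, and C7 lies between C1 and C4. The other two belong to the enone `CC(=O)[C:2](C)=[CH2:8]`: C2 bears the methyl and the acetyl group, and C8 is its methylene end. Two new bonds appear: C4-C2 forms and C5-C8 forms. Within the furan, C4-C7 drops to a single bond, C1-C5 drops to a single bond, and C7-C1 rises to a double bond. In the enone, C2-C8 drops to a single bond. What results is the oxygen-bridged bicycle `CC(=O)[C@@]1(C)C[C@H]2O[C@@H]1C=C2Br`. The approach is exo, and the enone is s-cis.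

The saddle point and the minima on both sides were optimised at B3LYP-D3(BJ)/def2-SVP. Every other level enters as a single point on those geometries. Two questions are then open. What does going to each other level do to the barrier? And how high is the barrier at each?

One convention before any energy: what follows is electronic energy at B3LYP-D3(BJ)/def2-SVP in the gas phase wherever nothing else is named, with each barrier counted from the separated molecules.

Take the shifts before the barriers, beginning with the level that keeps the same family name. Set against B3LYP-D3(BJ)/def2-SVP, B3LYP/6-31G(d)//B3LYP-D3(BJ)/def2-SVP raises the barrier, counted from the separated molecules, by 9.9 kcal/mol, both in electronic energy in the gas phase. Now the remaining level. Set against B3LYP-D3(BJ)/def2-SVP, M06-2X/def2-TZVP//B3LYP-D3(BJ)/def2-SVP raises the barrier, counted from the separated molecules, by 5.2 kcal/mol, both in electronic energy in the gas phase.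

With the shifts in hand, the barriers themselves can be set down in the same order. For the geometry's own level the calculation finds a 14.7 kcal/mol barrier in electronic energy above the separated molecules at B3LYP-D3(BJ)/def2-SVP in the gas phase. The single point that comes next has a 24.6 kcal/mol barrier in electronic energy above the separated molecules at B3LYP/6-31G(d)//B3LYP-D3(BJ)/def2-SVP in the gas phase. The remaining single point yields a 19.9 kcal/mol barrier in electronic energy above the separated molecules at M06-2X/def2-TZVP//B3LYP-D3(BJ)/def2-SVP in the gas phase.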